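`O=[C:2](O)[NH:6][CH:3]=[O:7]`

Four atoms make up the ring in which the bonds change at the saddle point: C2, N6, C3 and O7. In the reactant `O=[C:2](O)[NH:6][CH:3]=[O:7]` the nitrogen N6 carries a hydrogen and sits between two carbonyl carbons, C2 of the carboxyl group and C3 of the formyl group, whose oxygen is O7.

What has to happen to reach `[H]/[N:6]=[CH:3]/[O:7][C:2](=O)O`? The carboxyl group moves from nitrogen to oxygen. C2-O7 forms and N6-C2 breaks. Within the formyl part, N6-C3 rises to a double bond and C3-O7 drops to a single bond. The hydrogen stays on N6 throughout, and the whole reaction is `O=[C:2](O)[NH:6][CH:3]=[O:7]>>[H]/[N:6]=[CH:3]/[O:7][C:2](=O)O`.

On which structures do the energies rest? The saddle point and the minima on both sides of it were optimised at B3LYP-D3(BJ)/def2-SVP in the gas phase, and the other two levels are single points on those structures. As a convention, energies are given in electronic energy at B3LYP-D3(BJ)/def2-SVP in the gas phase, unless something else is named, and a barrier is counted from the minimum at the reactant end of the path.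

How much does the barrier of this step move when the level is changed, and in which direction? That is open until the shifts are told, one level after the other.

What does the step to the next level do? The calculation gives the shift directly: in electronic energy in the gas phase, the change from B3LYP-D3(BJ)/def2-SVP to M06-2X/def2-TZVP//B3LYP-D3(BJ)/def2-SVP lowers the barrier, counted from the minimum at the reactant end of the path, by 1.2 kcal/mol.

And the step to the third level, again counted from the level of the geometry? Here the calculation finds that in electronic energy in the gas phase, the change from B3LYP-D3(BJ)/def2-SVP to ωB97M-V/def2-TZVP//B3LYP-D3(BJ)/def2-SVP lowers the barrier, counted from the minimum at the reactant end of the path, by 2.8 kcal/mol.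

How high, then, is the climb over the four-membered ring at each of the three levels? According to the calculation, keeping the structures of the saddle point and of the minima on both sides as B3LYP-D3(BJ)/def2-SVP gave them, the barrier in electronic energy above the minimum at the reactant end of the path in the gas phase is 48.3 kcal/mol at B3LYP-D3(BJ)/def2-SVP, 47.1 kcal/mol at M06-2X/def2-TZVP and 45.5 kcal/mol at ωB97M-V/def2-TZVP.

Where does the product end of the path lie? At the geometry's own level the calculation gives a 22.1 kcal/mol reaction energy in electronic energy between the minima at the two ends of the path at B3LYP-D3(BJ)/def2-SVP in the gas phase. The next level yields an 18.1 kcal/mol reaction energy in electronic energy between the minima at the two ends of the path at M06-2X/def2-TZVP//B3LYP-D3(BJ)/def2-SVP in the gas phase. The third level yields an 18.8 kcal/mol reaction energy in electronic energy between the minima at the two ends of the path at ωB97M-V/def2-TZVP//B3LYP-D3(BJ)/def2-SVP in the gas phase.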